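`CN(C)C(=O)[CH:2]=[N+:7]=[N-:3].COC[C:9]#[CH:5]>>COC[C:9]1=[CH:5][C@H:2](C(=O)N(C)C)[N:7]=[N:3]1`

`CN(C)C(=O)[CH:2]=[N+:7]=[N-:3].C1CC1[C:9]#[CH:5]>>CN(C)C(=O)[C@H:2]1[N:7]=[N:3][C:9](C2CC2)=[CH:5]1`

The pair shown is made of two reactions of a single class: from left to right as drawn, a 1,3-dipolar cycloaddition of a diazo compound to an alkyne each time.

The single change between the two structures is the group on C9: a methoxymethyl group in the methoxymethyl member, a cyclopropyl group in the cyclopropyl member. The left-hand side of each reaction holds two molecules. One is the diazo compound, identical in both members: C2 carries a hydrogen and the dimethylamide group and is double-bonded to N7, which is double-bonded to N3; N7 bears the positive formal charge and N3 the negative one. The other is an alkyne with the triple bond C5-C9, a hydrogen on C5 and the varied group on C9. The right-hand side is one molecule, built on a five-membered ring of C2, C5, C9, N3 and N7. It has two bonds that the left-hand side lacks: C2-C5 and N3-C9. C2-N7 drops to a single bond and C5-C9 drops to a double bond. No bond is gone altogether; the two formal charges are gone. The varied group sits directly on C9, an atom whose bonds change, on both sides: on an alkyne carbon at the left, on the ring carbon bonded to N3 at the right.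

Two reaction energies within 1.0 kcal/mol of each other are too close to call; otherwise the more negative one is named as the lower; a reaction energy is, for both members, the difference between the separate, relaxed molecules of the two sides, left-hand side subtracted from right-hand side; structures are not part of the comparison: reactants and products are the gas-phase ones in both media; the level B3LYP-D3(BJ)/def2-SVP and electronic energy are common to the four reaction energies.

The methoxymethyl member has a reaction energy of -51.4 kcal/mol in the gas phase, the cyclopropyl member one of -49.3 kcal/mol; the difference comes to 2.1 kcal/mol, and the lower value belongs to the methoxymethyl member.

In a conductor-like polarizable continuum model of toluene, -50.6 kcal/mol is computed as the reaction energy of the methoxymethyl member, -48.7 kcal/mol as that of the cyclopropyl member: a difference of 1.9 kcal/mol, and the methoxymethyl member lies lower.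

On paper, the cyclopropyl member's reaction forwards and the methoxymethyl member's backwards add up to an exchange, whose energy is the cyclopropyl member's reaction energy less the methoxymethyl member's.

As the medium changes, the methoxymethyl member's reaction energy shifts by +0.8 kcal/mol, the cyclopropyl member's by +0.6 kcal/mol; the difference was +2.1 kcal/mol and becomes +1.9 kcal/mol: a change of 0.2 kcal/mol.

From 315 reactions of this class 329 pairs were formed and counted: this change of medium shifts a reaction energy by 0.5 kcal/mol and the difference within a pair by 0.3 kcal/mol, median sizes; in eight pairs out of ten the difference changes by at most 0.8 kcal/mol; ranking is possible in the gas phase for 261 pairs: in the conductor-like model of toluene the ranking comes out the same in 241, opposite in none, too close to call in 20; this pair is part of that count.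

For a pair of the class that was not counted, estimate the difference in the conductor-like model of toluene by the one in the gas phase; eight times out of ten the two lie within 0.8 kcal/mol; in 241 of the 261 ranked pairs the lower member stays the same; the 0.3 kcal/mol of a difference compares with 0.5 kcal/mol for a reaction energy on its own: larger, though not double; whether the continuum model is right in itself, these counts do not say.

This pair's own difference changes by 0.2 kcal/mol between the two settings, within the rule's 0.8 kcal/mol; in the gas phase as in the conductor-like model of toluene, the lower reaction energy belongs to the methoxymethyl member.

How often such an estimate holds was counted on some computed cases of the class; for further cases it may hold less often.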